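`N#CC[N:6]=[N+:4]=[N-:7].CN(C)C(=O)[C:2]#[CH:5]`

N6-C5 and N7-C2 are the two bonds to make in `N#CC[N:6]=[N+:4]=[N-:7].CN(C)C(=O)[C:2]#[CH:5]>>CN(C)C(=O)[c:2]1[n:7][n:4][n:6](CC#N)[cH:5]1`, and no bond breaks outright as drawn. As drawn, from left to right, this step is a 1,3-dipolar cycloaddition of an azide to an alkyne.

Note to self, azide side first: `N#CC[N:6]=[N+:4]=[N-:7]` has a chain of three nitrogens. N6 is the inner end, bonded to a methylene carbon, and that methylene carries the cyano group. N4 is the middle nitrogen, with the formal plus charge. N7 is the outer end, with the formal minus charge and nothing else attached.

Alkyne side: `[CH:5]#[C:2]C(=O)N(C)C` has its triple bond between C5 and C2. C2 is the inner alkyne carbon, bonded directly to the carbonyl carbon of the dimethylamide group. C5 is the outer alkyne carbon and bears one hydrogen.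

Now the pairing, which is easy to mix up. The inner azide nitrogen N6 goes to the hydrogen-bearing C5: N6-C5 forms. The outer azide nitrogen N7 goes to the amide-bearing C2: N7-C2 forms. Both new bonds belong to the same step, and there is no intermediate in the scheme as drawn.

The product is `CN(C)C(=O)[c:2]1[cH:5][n:6](CC#N)[n:4][n:7]1`. Going round its ring: C2, N7, N4, N6, C5, and back to C2. That is a five-membered ring of three nitrogens and two carbons, a triazole. The dimethylamide group sits on C2, whose ring neighbours are N7 and C5. The cyanomethyl group sits on N6, whose ring neighbours are N4 and C5. C5 therefore stands between the two substituted ring atoms and bears its hydrogen throughout. N4 and N7 carry no substituent in the ring.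

Three existing bonds need a separate line. C5-C2 is a triple bond in the alkyne and a ring bond in the triazole. N4-N7 is the double bond at the outer end of the azide and a ring bond in the triazole. N6-N4, the double bond at the inner end, also becomes a ring bond. The formal charges on N4 and N7 are gone in the drawn product. The cyano group and the dimethylamide group pass through the step with their connections as drawn.

At B3LYP-D3(BJ)/def2-SVP in the gas phase: electronic energies, counted from the complex of the two partners; a bond's progress is the share made of its change in Wiberg bond order between the path's two ends. The step has a barrier of 17.3 kcal/mol and a reaction energy of -71.0 kcal/mol. The saddle point in numbers: N6-C5 2.13 Å (bond order 0.31) and N7-C2 2.26 Å (bond order 0.26). There the two forming bonds have come 22% of their way on the mean; in its class, 145 steps computed alike, the median is 22% and eight of ten lie between 21% and 24%: this step lies at that median. Of these steps the half with a reaction energy of -66.6 kcal/mol or under has its saddle points at a median of 21%, the other half at 22%: within a point of each other: in this class the two halves do not part; this step is of the more downhill half. Taken class by class, 87 classes computed alike: the classes' saddle points lie at a median of 27% in the third with the most downhill median reaction energies (-107.9 kcal/mol to -31.5 kcal/mol), 39% in the middle third, 51% in the third at the uphill end (-9.5 kcal/mol to +39.7 kcal/mol); this step's class, at -66.6 kcal/mol, belongs to the first third; for related steps textbooks know this direction, the more downhill the earlier the saddle point, as the Hammond postulate. Eight of ten or more of the steps of this step's class keep within 2 points of its median; allow for as much on a next step of the class.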